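`O=[C:7]1[CH2:8][C@@H:1](C2CC2)[O:9]1>>O=[C:7]=[O:9].C1CC1[CH:1]=[CH2:8]`

`O=[C:7]1[CH2:8][C@H:1](c2ccc(Br)cc2)[O:9]1>>O=[C:7]=[O:9].Brc1ccc([CH:1]=[CH2:8])cc1`

The two reactions drawn here belong to one class: read from left to right, each is a loss of carbon dioxide from a beta-lactone ([2+2] cycloreversion to an alkene).

Both reactions share the same reacting core. Each reactant contains a ring of four atoms: three carbons and one oxygen. In this ring, the carbonyl carbon C7 is bonded to the ring oxygen O9 and to the methylene carbon C8. C8 is bonded to C1, which carries one hydrogen and is bonded to O9. Two bonds break in each reaction, C8-C7 and C1-O9, and the ring opens into two separate molecules. C8-C1 rises to a double bond, and O9-C7 rises to a double bond. C7 leaves with its carbonyl oxygen and O9 as carbon dioxide, `O=[C:7]=[O:9]`, the same small product for both members. The one group that is changed sits on C1, an atom that loses its bond to O9. In the cyclopropyl member, this group is a three-membered carbon ring attached to C1 through one of its carbons. In the 4-bromophenyl member, it is a benzene ring attached to C1, with the bromine on the ring carbon opposite the point of attachment. The alkene formed is `C=CC1CC1` from the cyclopropyl member and `C=Cc1ccc(Br)cc1` from the 4-bromophenyl member.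

Every barrier below is an electronic energy in the gas phase; a barrier means, for both members, the height above the reactant at its lowest located minimum; the energies at both levels rest on the geometries optimised at B3LYP-D3(BJ)/def2-SVP; two barriers that lie 1.0 kcal/mol or less apart count as too close to call.

The barriers at B3LYP/def2-SVP are 33.4 kcal/mol for the cyclopropyl member and 32.7 kcal/mol for the 4-bromophenyl member; with 0.7 kcal/mol between the two, the barriers are too close to call.

The cyclopropyl member comes to a barrier of 33.3 kcal/mol at B3LYP-D3(BJ)/def2-SVP, the 4-bromophenyl member to one of 32.0 kcal/mol; the 4-bromophenyl member's is the lower by 1.3 kcal/mol.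

Set against B3LYP/def2-SVP, B3LYP-D3(BJ)/def2-SVP moves the cyclopropyl member's barrier by -0.1 kcal/mol and the 4-bromophenyl member's by -0.7 kcal/mol; the 4-bromophenyl member's barrier less the cyclopropyl member's makes a gap of -0.7 kcal/mol before the change and of -1.3 kcal/mol after, a move of 0.6 kcal/mol.

Across 196 counted pairs of 106 reactions in this class, by size, the median move is 0.7 kcal/mol for a barrier and 0.2 kcal/mol for a gap, and eight gaps of ten move by 0.4 kcal/mol or less; where the gap is called at B3LYP/def2-SVP, in 147 pairs, the order holds at B3LYP-D3(BJ)/def2-SVP in 144, turns in none and is too close to call in 3; this pair is among those counted.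

As for a further pair of this class, the gap at B3LYP/def2-SVP stands for the gap at B3LYP-D3(BJ)/def2-SVP, give or take 0.4 kcal/mol in eight cases of ten; a single barrier is another matter: its median move, 0.7 kcal/mol, is at least twice the gap's, 0.2 kcal/mol; none of these numbers says how accurate either level is.

The gap of this pair moves by 0.6 kcal/mol, which lies beyond the 0.4 kcal/mol of eight in ten; the order of the two is too close to call at B3LYP/def2-SVP and called at B3LYP-D3(BJ)/def2-SVP, with the 4-bromophenyl member the lower.

How often such an estimate holds was counted on some computed cases of the class; for further cases it may hold less often.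

Outside that comparison, on the same geometries, the more reliable ωB97M-V/def2-TZVP gives barriers of 37.9 kcal/mol for the cyclopropyl member and 39.2 kcal/mol for the 4-bromophenyl member. By those values the cyclopropyl member has the lower barrier, the reverse of the order found above.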